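`CO[C:5]1=[C:9](O[Si](C)(C)C)[CH2:1][C:3](=O)[O:7][CH2:8]1>>CO[C:5]([C:9](O[Si](C)(C)C)=[CH2:1])=[CH2:8].O=[C:3]=[O:7]`

`CO[C:5]1=[C:9](C)[CH2:1][C:3](=O)[O:7][CH2:8]1>>CO[C:5]([C:9](C)=[CH2:1])=[CH2:8].O=[C:3]=[O:7]`

Taken from left to right as drawn, each of the two reactions is a retro-hetero-Diels-Alder loss of carbon dioxide from a 3,6-dihydro-2-pyranone to a diene.

The single change between the two structures stands on C9: the trimethylsiloxy member carries a trimethylsiloxy group there, joined to C9 through its oxygen atom, and the methyl member carries a methyl group. On the left-hand side of each reaction stands one molecule, built on a six-membered ring with one oxygen atom in the ring. Around that ring, C9 is bonded to C1, C1 to the carbonyl carbon C3, C3 to O7, O7 to C8, C8 to C5, and C5 back to C9 through a double bond. On the right-hand side stand two molecules: an open-chain diene, and carbon dioxide, made up of C3, O7 and the carbonyl oxygen. In both reactions, C1-C3 breaks and C8-O7 breaks. C1-C9, C5-C8 and O7-C3 each rise to a double bond, and C9-C5 drops to a single bond. The changed group stands on C9 on both sides, an atom whose own bonds change. On the left-hand side C9 is a ring atom, bonded to C1 and C5. On the right-hand side C9 is an inner atom of the diene, double-bonded to C1 and single-bonded to C5.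

The four numbers rest on the structures optimised in the gas phase; one definition serves both members: right-hand side less left-hand side, taken between the separate, relaxed molecules of the two sides; a difference of 1.0 kcal/mol or less is too close to call; above that, the lower reaction energy is the more negative or less positive one; only the medium changes; the reaction energies stay electronic and at B3LYP-D3(BJ)/def2-SVP. In the gas phase the reaction energy of the trimethylsiloxy member is -2.1 kcal/mol and that of the methyl member -1.8 kcal/mol; neither is named as the lower, since 0.3 kcal/mol is too close to call. In a conductor-like polarizable continuum model of acetonitrile, 0.5 kcal/mol is computed as the reaction energy of the trimethylsiloxy member, 1.7 kcal/mol as that of the methyl member; the two differ by 1.2 kcal/mol, with the trimethylsiloxy member the lower. The difference, the methyl member's reaction energy less the trimethylsiloxy member's, is itself a reaction energy: that of a formal exchange, the methyl member's reaction run forwards and the trimethylsiloxy member's run backwards. The trimethylsiloxy member's reaction energy shifts by +2.6 kcal/mol between the gas phase and the conductor-like model of acetonitrile; the methyl member's shifts by +3.5 kcal/mol: the difference goes from +0.3 kcal/mol to +1.2 kcal/mol, a change of 0.9 kcal/mol. From 247 reactions of this class 300 pairs were formed and counted: signs aside, the median is 3.2 kcal/mol for a reaction energy's shift and 0.5 kcal/mol for a difference's change, and 1.0 kcal/mol bounds the change in eight pairs out of ten; of 215 pairs with a lower member in the gas phase, that member is still the lower in the conductor-like model of acetonitrile in 198, the other one in 1, and the call is too close in 16; the pairs counted for the class include this pair. If a further pair from the class is to be judged, the difference in the gas phase is kept as the estimate in the conductor-like model of acetonitrile, with 1.0 kcal/mol either way covering eight cases out of ten; the ranking is kept in 198 of 215 ranked pairs; for a single reaction energy the median shift is 3.2 kcal/mol: at least twice a difference's 0.5 kcal/mol; whether the continuum model is right in itself, these counts do not say. In this pair the difference changes by 0.9 kcal/mol, within the rule's 1.0 kcal/mol; and a ranking is possible in the conductor-like model of acetonitrile (the trimethylsiloxy member lower) but not in the gas phase.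

How often such an estimate holds was counted on some computed cases of the class; for further cases it may hold less often.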